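Notes to self on this pair of paths. In `FC(F)(F)[C:6]#[N+:7][O-:9]` the trifluoromethyl group sits on C6, C6 is joined to N7, and N7 carries O9. In `C/[CH:8]=[CH:4]/C=O` the double bond joins C8 and C4; C8 bears the methyl group and C4 bears the formyl group. The two ends of the first molecule can meet the two ends of the double bond in two ways, and that is the whole fork.

One path is `FC(F)(F)[C:6]#[N+:7][O-:9].C/[CH:8]=[CH:4]/C=O>>C[C@H:8]1[O:9][N:7]=[C:6](C(F)(F)F)[C@@H:4]1C=O`. Its name: formyl-bearing carbon at carbon. Here C6-C4 forms and O9-C8 forms. C4-C8 drops to a single bond and C6-N7 drops to a double bond. The ring in `C[C@H:8]1[O:9][N:7]=[C:6](C(F)(F)F)[C@@H:4]1C=O` runs C8, O9, N7, C6, C4, with the formyl group on C4 next to C6.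

The other path is `FC(F)(F)[C:6]#[N+:7][O-:9].C/[CH:8]=[CH:4]/C=O>>C[C@H:8]1[C:6](C(F)(F)F)=[N:7][O:9][C@@H:4]1C=O`. Its name: formyl-bearing carbon at oxygen. Here C6-C8 forms and O9-C4 forms. C8-C4 drops to a single bond and C6-N7 drops to a double bond. The ring in `C[C@H:8]1[C:6](C(F)(F)F)=[N:7][O:9][C@@H:4]1C=O` runs C8, C6, N7, O9, C4, with the formyl group on C4 next to O9 and the methyl group on C8 next to C6. In both transition states the formyl group is s-cis to the reacting double bond, and in each the reacting atoms form a ring of five atoms.

The forecaster reasoned that the formyl group would polarize the double bond. It reasoned that C8 would be the electrophilic end and C4 the carbanion-like end. It mistook C6 for the nucleophilic end of the other molecule, which in a nitrile oxide is the oxygen, and so thought that O9 would accept electrons. On the same mistaken premise, the forecaster thought that the trifluoromethyl group should lower the orbitals of that molecule without moving the largest amplitude away from C6, though the HOMO is in fact largest on O9. From that mistake, the forecaster argued that polarity matching should pair C6 with C8 and O9 with C4. It therefore expected a mismatch on the path joining C6 to C4, with what it took for two nucleophilic ends meeting. It judged that placing C6 next to the methyl group should carry only a small penalty. The forecaster expected that the formyl-bearing carbon at oxygen path would have the lower barrier.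

What follows is electronic energy at ωB97M-V/def2-TZVP on geometries from B3LYP-D3(BJ)/def2-SVP in the gas phase wherever nothing else is named, with each barrier counted from the separated molecules. The blind forecast that the formyl-bearing carbon at oxygen path would have the lower barrier does not hold: the barrier in electronic energy above the separated molecules at ωB97M-V/def2-TZVP//B3LYP-D3(BJ)/def2-SVP in the gas phase on the formyl-bearing carbon at carbon path, 12.6 kcal/mol, and that on the formyl-bearing carbon at oxygen path, 11.7 kcal/mol, are about the same.

Now the saddle points, one path at a time. The bond orders are of Wiberg's kind, in the IAO basis, at B3LYP-D3(BJ)/def2-SVP. Take the path that joins C6 to C4. Its optimised structure has lengths of 2.25 Å for C6-C4 and 2.32 Å for O9-C8 at the transition state of the formyl-bearing carbon at carbon path. On average the two forming bonds stand at 26% of their change in bond order.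

Over to the path that joins C6 to C8. Here the optimised structure has lengths of 2.15 Å for C6-C8 and 2.50 Å for O9-C4 at the transition state of the formyl-bearing carbon at oxygen path. On average the two forming bonds stand at 25% of their change in bond order.

Put the two barriers next to each other: the barrier in electronic energy above the separated molecules at ωB97M-V/def2-TZVP//B3LYP-D3(BJ)/def2-SVP in the gas phase of the formyl-bearing carbon at oxygen path and that of the formyl-bearing carbon at carbon path lie 0.9 kcal/mol apart, which counts as about the same. The formyl-bearing carbon at oxygen path and the formyl-bearing carbon at carbon path lie too close to name a winner.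

What sets the two saddle points apart? The pair of forming bonds gives one answer: the synchronicity at the transition state of the formyl-bearing carbon at carbon path, 0.94, is larger than that at the transition state of the formyl-bearing carbon at oxygen path, 0.71. As for position along the path, the transition state is early in both paths.

Then the product side: the reaction energy in electronic energy between the separate, relaxed molecules of the two sides at ωB97M-V/def2-TZVP//B3LYP-D3(BJ)/def2-SVP in the gas phase on the formyl-bearing carbon at carbon path, -51.5 kcal/mol, and that on the formyl-bearing carbon at oxygen path, -50.7 kcal/mol, are about the same.

Last pair of barriers to keep: the barrier in electronic energy above the separated molecules at B3LYP-D3(BJ)/def2-SVP in the gas phase on the formyl-bearing carbon at carbon path, 7.6 kcal/mol, is higher than that on the formyl-bearing carbon at oxygen path, 6.1 kcal/mol.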